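`CC(=O)OCS[C:1]([O:4][CH2:9][CH:8]=[CH2:2])=[S:7]`

S7-C2 has to be made and O4-C9 has to be broken in `CC(=O)OCS[C:1]([O:4][CH2:9][CH:8]=[CH2:2])=[S:7]>>CC(=O)OCS[C:1](=[O:4])[S:7][CH2:2][CH:8]=[CH2:9]`. The step drawn here, read from left to right, is a [3,3] rearrangement of an O-allylic thiono compound to the S-allylic thiolo compound, drawn as one step. The reactant is a xanthate: C1 carries the thione sulfur S7, the oxygen O4 and a further, unlabelled sulfur. That unlabelled sulfur holds a methylene carbon, and this methylene carries an acetate group through the acetate's single-bonded oxygen. O4 holds the allyl group by its methylene end, C9; C8 is the middle carbon with one hydrogen, and C2 is the terminal methylene, double-bonded to C8. The allyl unit has no substituent on C9, C8 or C2. The product is a dithiocarbonate: O4 is the carbonyl oxygen on C1, and S7 links C1 to the allyl group. In the product, C2 is the methylene on sulfur and C9 is the terminal alkene carbon. C1-O4 rises to a double bond and S7-C1 drops to a single bond. Inside the allyl unit, C8-C2 drops to a single bond and C9-C8 rises to a double bond. As its zero a barrier has the reactant at its lowest located minimum; barriers are told in electronic energy, at B3LYP-D3(BJ)/def2-SVP; no structure was relaxed in a solvent model: each such model acts on the gas-phase geometries as they are. This step has a barrier of 25.3 kcal/mol in the gas phase and one of 25.1 kcal/mol in a conductor-like polarizable continuum model of toluene; the shift with the change of medium is -0.2 kcal/mol. With 367 steps of this class counted, a median shift of -0.9 kcal/mol is found, and a span of -1.3 kcal/mol to -0.3 kcal/mol for eight of ten; this step belongs to those counted and lies above that span. Should a further step of the class come up, the barrier in the gas phase less 0.9 kcal/mol serves as the estimate of the one in the conductor-like model of toluene, the margin being 0.6 kcal/mol (so far does the span reach from its median); what the margin covers is the shift's spread among the counted steps, not a model's error; with 0.6 kcal/mol of margin on 0.9 kcal/mol, eight cases of ten share the sign of the shift, while its size runs from -1.3 kcal/mol to -0.3 kcal/mol. This step's barrier by the rule is 25.3 kcal/mol less 0.9 kcal/mol, which is 24.4 kcal/mol; in the conductor-like model of toluene the calculation finds 25.1 kcal/mol, and that leaves 0.7 kcal/mol, outside the margin; had nothing been taken off, only 0.2 kcal/mol would lie between the two: this step is served better without the rule.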